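`C[S@@:7](=[O:3])[CH2:2][CH2:8]C=O>>C[S:7][OH:3].O=C[CH:8]=[CH2:2]`

`C[Si](C)(C)O[CH2:8][CH2:2][S@@:7](C)=[O:3]>>C[S:7][OH:3].C[Si](C)(C)O[CH:8]=[CH2:2]`

Each of the two reactions drawn here, read from left to right, is a sulfoxide syn elimination.

The formyl member and the trimethylsiloxy member differ in a single group, the one on C8. The formyl member carries a formyl group there, attached through its carbon atom, and the trimethylsiloxy member carries a trimethylsiloxy group, attached through its oxygen atom. Each reactant is a methyl sulfoxide: S7 bears a methyl group and the oxygen O3, and it is bonded to the methylene carbon C2, which is bonded in turn to C8. C8 also carries the hydrogen H8 that is transferred. In both reactions H8-O3 forms, H8-C8 breaks and C2-S7 breaks, while C8-C2 rises to a double bond and S7-O3 drops to a single bond. The changed group therefore sits directly on C8, an atom that loses its bond to H8, and next to C2, which loses its bond to S7. The atoms of the group take part in none of these bond changes. Both reactions give methanesulfenic acid, in which S7 keeps its methyl group and O3 carries the former H8. The other product holds the double bond C8-C2 with the group on C8: propenal from the formyl member, trimethylsilyl vinyl ether from the trimethylsiloxy member.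

At 1.0 kcal/mol or less a gap counts as too close to call; both members' barriers are counted from the reactant at its lowest located minimum; no structure is optimised anew for either level: the geometries are those of B3LYP-D3(BJ)/def2-SVP; the numbers compared are electronic energies in the gas phase.

At B3LYP-D3(BJ)/def2-SVP one finds a barrier of 13.7 kcal/mol for the formyl member and of 27.3 kcal/mol for the trimethylsiloxy member, a gap of 13.6 kcal/mol with the formyl member as the lower.

The formyl member's barrier stands at 19.6 kcal/mol and the trimethylsiloxy member's at 33.8 kcal/mol at B3LYP-D3(BJ)/def2-TZVP; the formyl member's is the lower by 14.2 kcal/mol.

With the change of level the formyl member's barrier moves by +5.9 kcal/mol and the trimethylsiloxy member's by +6.5 kcal/mol; with its sign, as the trimethylsiloxy member's barrier less the formyl member's, the gap reads +13.6 kcal/mol and then +14.2 kcal/mol: a move of 0.6 kcal/mol.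

With 74 pairs of 69 reactions of this class counted, a barrier's move has a median size of 6.2 kcal/mol, a gap's move one of 0.7 kcal/mol, and eight of ten gaps move by no more than 1.5 kcal/mol; 59 of the pairs have a gap that is called at B3LYP-D3(BJ)/def2-SVP: at B3LYP-D3(BJ)/def2-TZVP the order is kept in 54 of these, turned round in none and too close to call in 5; the count holds this pair too.

With a further pair of the class in view, the estimate of the gap at B3LYP-D3(BJ)/def2-TZVP is the gap at B3LYP-D3(BJ)/def2-SVP, to within 1.5 kcal/mol in eight cases of ten; the barriers themselves move at least twice as far: 6.2 kcal/mol in the median against 0.7 kcal/mol; what is counted is how the change of level carries through a pair, not the error of either level.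

The gap of this pair moves by 0.6 kcal/mol, which lies within the 1.5 kcal/mol of eight in ten; and the order stands: the lower barrier is the formyl member's at B3LYP-D3(BJ)/def2-SVP and at B3LYP-D3(BJ)/def2-TZVP.

How often such an estimate holds was counted on some computed cases of the class; for further cases it may hold less often.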